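How high is the barrier to this ring closure? Turn to the drawing: `[Au+:5]<-1(<-[C:3](#[C:2]1c1cc(S(=O)(=O)NC(c2ccc(cc2)Cl)=O)ccc1[NH2:1])C)<-[C:4]1N(C=CN1c1c(C)cccc1C)c1c(cccc1C)C>>[Au:5]([C:2]1c2cc(ccc2[NH2+:1][C:3]=1C)S(=O)(=O)NC(c1ccc(Cl)cc1)=O)<-[C:4]1N(c2c(C)cccc2C)C=CN1c1c(cccc1C)C`. What happens here is the attack of an ortho heteroatom on an aryl alkyne bound to gold. At the start Au5 bears a dixylyl imidazolylidene carbene, and the same metal holds C2 and C3 of the alkyne side-on. C3 carries a methyl group, C2 sits on a benzene ring, and N1 is an amino group on the neighbouring ring carbon. Para to N1, that ring bears a sulfonyl group whose nitrogen carries a chlorobenzoyl group. The system holds one positive charge in all, with no counterion. A neural network potential named OrbMol v2 produced both energies and geometries. As drawn, C3-N1 forms, and Au5-C3 breaks.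

The forecaster saw the structures, the type of step, the method and a remark on the start, and no number. The forecaster reasoned that the strongly donating carbene left the gold fragment a moderate electrophile, and that the dimethylphenyl rings stood far enough away to let the alkyne slip. It pictured the metal sliding toward a single bond to C2, which exposed C3 to N1 from the face opposite the gold. The forecaster judged the methyl group on C3 helpful, stabilising developing positive charge at the price of a little crowding, and it reasoned that reaching across a nearly linear alkyne to form the five-membered ring cost bending energy. It judged the amine a weak nucleophile, its lone pair spread into the ring and thinned further by the sulfonyl group para to it. With no base to take up a proton, the nitrogen had to end as a charged ammonium-type centre, and the forecaster took the step as about level or mildly uphill, with a fairly late saddle point and some relief from what it mistook for an aromatic ring being formed; the new ring is not aromatic, as N1 has no lone pair left. It settled on a moderate barrier, with the new bond to N1 still well longer than a finished one and the gold pulled away from C3 as it slipped onto C2.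

What did the calculation find? OrbMol v2 imitates ωB97M-V/def2-TZVPD; a small network trained at this level on like steps corrected its electronic energies. Zero-point energy is left out of the electronic energies. Barriers count from the first minimum, as gas-phase electronic energy, save where noted. The step demands a climb of 17.8 kcal/mol in electronic energy to the saddle point. A single initial conformer lies behind the barrier. On the barrier in electronic energy the forecaster gave 17.0 kcal/mol, which is 0.8 kcal/mol too low. The same climb carries a barrier of 19.3 kcal/mol in free energy (298 K, one atmosphere, low modes treated after Grimme). Thermal terms were taken from the uncorrected potential. The end minus the start comes to 0.1 kcal/mol in electronic energy, and the two count as level. The free energy of the step at 298 K comes to 5.3 kcal/mol.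

How far has the new bond come? At the saddle point C3-N1 is 2.27 Å, after the step 1.53 Å. The guess for C3-N1 in the transition state, 2.02 Å, lay 0.25 Å too short. And the metal? Before the step Au5-C3 is 2.24 Å, at the transition state 2.81 Å, after the step 3.12 Å. The guess for Au5-C3 at the saddle point, 2.62 Å, ended up 0.19 Å too short. Au5-C2 passes from 2.23 Å through 2.08 Å at the transition state to 2.04 Å. The angle Au5-C2-C3 is 74° before the step, 112° at the saddle and 134° after the step. At the saddle point C2-C3 is 1.26 Å; it is 1.23 Å before the step and 1.33 Å after the step. Au5-C4 is 2.03 Å before the step, 2.03 Å at the saddle point and 2.04 Å after the step. At the transition state the angle C4-Au5-C2 is 171°, after the step 172°. Only this one step of the cycle was calculated.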